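Before any energy enters, what does the drawing itself settle? One partner is `CC[C:2]#[N+:8][N-:5]C`: an ethyl group sits on C2, a methyl group sits on N5, and N8 stands between them, with a formal positive charge on N8 and a formal negative charge on N5. The other partner is `CS[C:3]#[C:9]C`: a methylthio group sits on C3 and a methyl group sits on C9, at the two ends of the triple bond. Each end of that triple bond carries one group, and each end of the three-atom chain carries one group as well. The drawing therefore leaves a question open: which end of the triple bond meets which end of the chain?

Two pairings exist, and each makes two new bonds. One goes by the name methylthio-bearing carbon at carbon: `CC[C:2]#[N+:8][N-:5]C.CS[C:3]#[C:9]C>>CC[c:2]1[n:8][n:5](C)[c:9](C)[c:3]1SC`. Here C2-C3 forms and N5-C9 forms, and the sulfur group ends up on the ring carbon joined to C2. The other goes by the name methylthio-bearing carbon at nitrogen: `CC[C:2]#[N+:8][N-:5]C.CS[C:3]#[C:9]C>>CC[c:2]1[n:8][n:5](C)[c:3](SC)[c:9]1C`. Here C2-C9 forms and N5-C3 forms, and the sulfur group ends up on the ring carbon joined to N5. Either way a ring of five atoms closes, made of C2, N8, N5, C3 and C9.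

What can be said about the pairing from the structures alone? The forecaster reasoned that the electronic polarization of the two partners would set the choice. The forecaster reasoned that the sulfur lone pair would push electron density onto C9 and that C3 would be the electrophilic end of the triple bond. It reasoned that C2 would be the electrophilic end of the chain and that N5 would be the nucleophilic end. The forecaster thought that electrophilic ends would pair with nucleophilic ends, joining C2 with C9 and N5 with C3. The forecaster expected that the methylthio-bearing carbon at nitrogen path would have the lower barrier. The forecaster judged that this polarization would be moderate and that the two barriers would differ by a clear margin.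

The level is ωB97M-V/def2-TZVP//B3LYP-D3(BJ)/def2-SVP in the gas phase, the energies are given in electronic energy and a barrier is counted from the separated molecules, unless something else is named. Turning to the two barriers, the blind forecast that the methylthio-bearing carbon at nitrogen path would have the lower barrier does not hold: the barrier in electronic energy above the separated molecules at ωB97M-V/def2-TZVP//B3LYP-D3(BJ)/def2-SVP in the gas phase on the methylthio-bearing carbon at nitrogen path, 7.4 kcal/mol, is higher than that on the methylthio-bearing carbon at carbon path, 5.9 kcal/mol. The blind forecast of 2.5 kcal/mol for the gap by which the methylthio-bearing carbon at nitrogen path would lie below the other, both barriers taken in electronic energy above the separated molecules at ωB97M-V/def2-TZVP//B3LYP-D3(BJ)/def2-SVP in the gas phase, came out 4.0 kcal/mol too large.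

What, then, is the margin between the paths? The barrier in electronic energy above the separated molecules at ωB97M-V/def2-TZVP//B3LYP-D3(BJ)/def2-SVP in the gas phase of the methylthio-bearing carbon at carbon path lies 1.5 kcal/mol below that of the methylthio-bearing carbon at nitrogen path. The methylthio-bearing carbon at carbon path is favoured over the methylthio-bearing carbon at nitrogen path, of the paths computed.

A barrier is one number, and it leaves the geometry unstated. What has to be known next is how close the reacting atoms stand at each saddle point. Both transition states have the reacting atoms in a ring of five atoms. The optimised saddle point of one path has lengths of 2.39 Å for C2-C3 and 2.39 Å for N5-C9 at the transition state of the methylthio-bearing carbon at carbon path. The rival saddle point has lengths of 2.30 Å for C2-C9 and 2.50 Å for N5-C3 at the transition state of the methylthio-bearing carbon at nitrogen path.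

Distances alone leave open how much bonding has developed, and a second measure is needed. The bond orders are of Wiberg's kind, in the IAO basis, at B3LYP-D3(BJ)/def2-SVP. Measured on that scale, C2-C3 has covered 15% of the way to its product bond order at the transition state of the methylthio-bearing carbon at carbon path, and N5-C9 has covered 15% of the way to its product bond order. On the rival path, C2-C9 has covered 17% of the way to its product bond order at the transition state of the methylthio-bearing carbon at nitrogen path, and N5-C3 has covered 14% of the way to its product bond order. Does one new bond run ahead of the other on either path? C2-C3 and N5-C9 are about equally far along at the transition state of the methylthio-bearing carbon at carbon path, and C2-C9 and N5-C3 are about equally far along at the transition state of the methylthio-bearing carbon at nitrogen path. And where along the path do the saddle points stand? The transition state is early in both paths.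

Two checks remain. What does the level of the geometries give for the two barriers? The barrier in electronic energy above the separated molecules at B3LYP-D3(BJ)/def2-SVP in the gas phase on the methylthio-bearing carbon at nitrogen path, 3.8 kcal/mol, is higher than that on the methylthio-bearing carbon at carbon path, 2.5 kcal/mol. And what do the two reaction energies look like? The reaction energy in electronic energy between the separate, relaxed molecules of the two sides at ωB97M-V/def2-TZVP//B3LYP-D3(BJ)/def2-SVP in the gas phase on the methylthio-bearing carbon at carbon path, -113.6 kcal/mol, is lower than that on the methylthio-bearing carbon at nitrogen path, -111.4 kcal/mol.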